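A: Take `CO[C:4]1([O:1]C)[O:6][CH:8]1N`. It is a three-membered ring of C4, O6 and C8. C4 bears two methoxy groups, and the oxygen of one of them is O1. C8 bears an amino group and a hydrogen.

B: And the product?

A: `CO[C:4](=[O:6])[CH:8](N)[O:1]C`, an open chain. The ring is gone, O1 with its methyl group now sits on C8, and C4 is the carbon of a methyl ester.

B: Then let me count the changes. C8-O6 breaks, which opens the ring. C4-O1 breaks and C8-O1 forms, which moves the methoxy group from one carbon to its neighbour. C4-O6 rises to a double bond.

A: Yes. The reacting atoms C4, O1, C8 and O6 form a ring of four atoms in the transition state.

B: Here are my questions. Does the ring open while the methoxy group moves, or do these events come one after the other? Where on the path does the transition state lie? How high is the barrier?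

A: Two conventions to begin with. For the bonds, the bond orders are of Wiberg's kind, in the IAO basis. For the energies, barriers are counted from the minimum at the reactant end of the path; unless something else is named they are given in electronic energy, in the gas phase, at B3LYP-D3(BJ)/def2-SVP.

B: Start at the reactant end, then. What do the ring bond at C8 and the gap between C8 and O1 look like there?

A: The calculation gives a point where at 1% of the stretch of the path in which the bonds change the electronic energy at B3LYP-D3(BJ)/def2-SVP in the gas phase is 2.2 kcal/mol above the minimum at the reactant end of the path, with C8-O1 at 2.52 Å (bond order 0.04), C8-O6 at 1.64 Å (0.68), C4-O1 at 1.38 Å (0.96).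

B: Now the sequence. How does the ring bond stand against the new bond of the migrating oxygen?

A: By the calculation, along the path C8-O6 changes before C8-O1.

B: And against the bond that holds O1 on C4?

A: There, too, the calculation has an answer: along the path C4-O1 lags behind C8-O6.

B: Can you pin the ring bond to a place on the path?

A: According to the calculation, C8-O6 is half changed at 18% of the stretch of the path in which the bonds change.

B: Is there any resting place on the way?

A: The calculation finds that the path has a single stage.

B: Then where does the top lie?

A: In the calculation the transition state comes at 56% of the stretch of the path in which the bonds change.

B: And its height?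

A: The calculation gives a barrier of 13.5 kcal/mol in electronic energy above the minimum at the reactant end of the path at B3LYP-D3(BJ)/def2-SVP in the gas phase. On the same geometries it gives a barrier of 17.0 kcal/mol in electronic energy above the minimum at the reactant end of the path at ωB97M-V/def2-TZVP//B3LYP-D3(BJ)/def2-SVP in the gas phase.

B: What remains is the product end. I want to look at O1 between its two carbons, and at how far O6 stands from C8.

A: The calculation ends the stretch like this: at 100% of the stretch of the path in which the bonds change the electronic energy at B3LYP-D3(BJ)/def2-SVP in the gas phase is -17.8 kcal/mol above the minimum at the reactant end of the path, with C8-O1 at 1.52 Å (bond order 0.82), C8-O6 at 2.39 Å (0.05), C4-O1 at 2.14 Å (0.08).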